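The reactant carries a trimethylsilyl group on a carbon that also bears a methyl group and one hydrogen, and that carbon stands next to a ketone carbonyl, which has an acetyl group on its other side. The reaction as drawn is `CC(=O)[C:6](=[O:5])[C@@H:4](C)[Si:1](C)(C)C>>CC(=O)/[C:6]([O:5][Si:1](C)(C)C)=[CH:4]/C`. The step drawn here, read from left to right, is a 1,3-shift of a silyl group from carbon to oxygen.

The reactant is an open-chain diketone with its two carbonyl groups side by side. C4 is its stereocentre, with four different groups on it: the hydrogen, the methyl group, Si1 and C6. Si1 bears three methyl groups besides C4, and all three stay on it. C6 is the carbonyl carbon, joined to C4, to O5 by a double bond, and to the acetyl group. Read along the chain, the four reacting atoms run Si1, C4, C6, O5, and Si1 and O5 have C4 and C6 between them.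

Four bonds change among these atoms. Si1-C4 breaks and Si1-O5 forms. C6-O5 drops to a single bond, and C4-C6 rises to a double bond. The product is a silyl enol ether. O5 now links C6 to the trimethylsilyl group, and C4 now bears the hydrogen and the methyl group at one end of the new double bond, so the stereocentre of the reactant is gone. The acetyl group stands on C6 on both sides of the arrow, with its carbon-oxygen double bond as drawn in the reactant.

Geometries from B3LYP-D3(BJ)/def2-SVP; on them electronic energies in the gas phase, barriers from the reactant at its lowest located minimum. At B3LYP-D3(BJ)/def2-SVP this step's barrier is 44.2 kcal/mol, at B3LYP-D3(BJ)/def2-TZVP 41.4 kcal/mol: a move by -2.8 kcal/mol. Its class, 118 steps computed alike, has a median of -1.6 kcal/mol for that change, with eight of ten from -2.1 kcal/mol to -1.2 kcal/mol: this step lies under the lower end of that span. In eight of ten or more of these steps the class's median, added to the barrier at B3LYP-D3(BJ)/def2-SVP, gave the barrier at B3LYP-D3(BJ)/def2-TZVP to within 0.5 kcal/mol: on a next step of the class computed alike allow for that much. For this step the sum is 42.6 kcal/mol and the barrier at B3LYP-D3(BJ)/def2-TZVP 41.4 kcal/mol: 1.2 kcal/mol apart, outside the allowance; without the median added the miss is 2.8 kcal/mol; this step is one of the 118 steps counted.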